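Let us begin with what the forecaster could see: the structures, the bonds that change, the level and the medium, and no number of the calculation. On the board we have `c1(cc2[nH]c(-c3ccccc3)c([CH:10]=[O:7])c2cc1-c1cnco1)OC.C(=O)([C@H]1[N:4](/[CH:5]=[CH:2]/C)CCC1)[OH:9]>>c1c2c([nH]c(c2[C@@H:10]([C@@H:2](/[CH:5]=[N+:4]2/[C@@H](CCC2)C(=O)[O-:9])C)[OH:7])-c2ccccc2)cc(OC)c1-c1ocnc1`. The change drawn is an addition of a proline enamine to an aldehyde. In the reactants, C10 is the aldehyde carbon of the substrate, with O7 on it, and H9 sits on O9 of the carboxylic acid in the propanal proline enamine. In the product, C10-C2 and O7-H9 are new bonds, and H9-O9 is lost.

Now let us follow the forecaster's reasoning on the height of the barrier. The forecaster reasoned that the aldehyde is a poor electrophile. It reasoned that the indole nitrogen donates through the ring into the carbonyl, and that the methoxy group adds further donation. The forecaster expected attack at C10 to cost this conjugation and to raise the barrier. The forecaster thought that the transition state must develop an ion pair in the gas phase, and that this should put its electronic energy above the isolated molecules. It also reasoned that joining two molecules costs free energy.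

Then come the forecaster's two lengths. The forecaster expected the forming bond C10-C2 to be fairly advanced, since the deactivated carbonyl should need a strong push from the enamine. It expected O7 to become strongly basic as the carbon-carbon bond forms. The forecaster concluded that H9-O9 should be clearly stretched beyond a normal hydroxyl length.

Let us put the calculation beside this. The origin of both energies and geometries is OrbMol v2 (a neural network potential). Values are gas-phase free energy (298 K, 1 atm, low modes treated after Grimme), measured from the separated molecules. For the two sides of the step we write down a reaction energy that comes to 8.8 kcal/mol between the isolated, relaxed molecules of both sides. How high is the saddle point? The calculation finds an 18.9 kcal/mol barrier. The blind forecast of 25.0 kcal/mol for the barrier lies 6.1 kcal/mol over the calculated value. The path started from one starting conformer.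

Now the geometry, and with it the bonding. Wiberg bond orders come from GFN2-xTB. What does the forming bond look like at the saddle point? The optimised structure has C10-C2 measuring 1.93 Å at the saddle. The guess of 1.95 Å for C10-C2 is 0.02 Å longer than the calculated value. In the product we write C10-C2 at 1.57 Å in the path's last minimum. Returning to the transition state, we add C10-C2 with a bond order of 0.45 in the transition state, C5-C2 with a bond order of 1.33 and N4-C5 with a bond order of 1.44. For the carbonyl we note C10-O7 with a bond order of 1.36.

That leaves the proton, H9. The saddle point has O7-H9 with a bond order of 0.25 and H9-O9 with a bond order of 0.58. On the oxygen that receives it, we read O7-H9 at 1.37 Å at the saddle, and the product has O7-H9 of length 0.99 Å in the path's last minimum. On the oxygen that gives it up, the reactants show H9-O9 measuring 0.99 Å in the path's first minimum, and the saddle point shows an H9-O9 distance of 1.09 Å at the saddle point. The forecast of 1.20 Å for H9-O9 is 0.11 Å longer than the calculated value. The potential was fitted to ωB97M-V/def2-TZVPD. To match DFT on steps of this kind, the energy of the saddle point was lowered by three tenths of a kcal/mol.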